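A: Begin with what the forecaster could see: the two drawn structures, the bonds that change, the level and the medium. No number of the calculation was in front of it. The reactant is `C/[CH:4]=[N:3]\C(O)NC`, the product `C/[C-]=[NH+]\C(O)NC`.

B: Then read the drawings for me.

A: H4 sits on the imine carbon C4, which also carries a methyl group. N3 is the neighbour of C4 and bears the carbon with the hydroxyl and methylamino groups. C4-H4 breaks. N3-H4 forms. In the product N3 has a formal positive charge and C4 a formal negative one. The remaining groups are drawn the same on both sides.

B: So the hydrogen moves from one atom to its direct neighbour. What ring does that make?

A: A ring of three atoms, namely C4, N3 and H4.

B: How did the forecaster get from there to a barrier?

A: The forecaster reasoned that the hydrogen would have to pass over a short carbon-nitrogen bond in a tight ring. It expected such a passage to be very costly compared with ordinary proton transfers. The forecaster also thought that the methyl group would do nothing to steady the negative carbon of the charge-separated product. It expected that to add to the cost.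

B: And the position of the saddle point?

A: The forecaster argued that a costly product should push the transition state toward the product side. It therefore expected a late saddle point. The breaking bond should then be considerably stretched, and the forming bond was expected to be fairly short already.

B: Fine. Now the calculation, geometry before energy. Where is H4 relative to N3?

A: The optimised saddle point has N3-H4 measuring 1.20 Å at the transition state. On that distance, the forecast of 1.28 Å for N3-H4 is 0.08 Å longer than the calculated value and counts as a hit.

B: And on the carbon side?

A: There the structure shows C4-H4 measuring 1.33 Å. The forecast of 1.40 Å for C4-H4 is 0.07 Å longer than the calculated value and counts as a hit.

B: Is it a true saddle point for this motion?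

A: It carries a single imaginary frequency of 1906i cm-1. As for the motion itself, of the stretching of the two forming and breaking bonds in the imaginary mode, N3-H4 makes up 51%.

B: Now the height. Which conventions apply?

A: One statement covers them: barriers are counted from the minimum at the reactant end of the path; unless something else is named they are given in electronic energy, in the gas phase, at B3LYP-D3(BJ)/def2-SVP.

B: Does the choice of functional matter for the value?

A: Two single-point checks are available. One gives a barrier in electronic energy above the minimum at the reactant end of the path at M06-2X/def2-TZVP//B3LYP-D3(BJ)/def2-SVP in the gas phase that comes to 80.9 kcal/mol. The other gives a barrier in electronic energy above the minimum at the reactant end of the path at ωB97M-V/def2-TZVP//B3LYP-D3(BJ)/def2-SVP in the gas phase that comes to 80.3 kcal/mol.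

B: And at the level of the geometry itself?

A: The climb comes out as a barrier in electronic energy above the minimum at the reactant end of the path at B3LYP-D3(BJ)/def2-SVP in the gas phase that comes to 80.9 kcal/mol. Set against that figure, the blind forecast of 70.0 kcal/mol for the barrier in electronic energy above the minimum at the reactant end of the path at B3LYP-D3(BJ)/def2-SVP in the gas phase lies 10.9 kcal/mol under the calculated value.

B: What lies on the other side of the hill?

A: The product minimum, with a 36.9 kcal/mol reaction energy in electronic energy between the minima at the two ends of the path at B3LYP-D3(BJ)/def2-SVP in the gas phase.

B: Then the remaining question is how far the bonds have come at the top. How are bond orders defined?

A: A word on definitions: the charges are IAO charges and the bond orders are of Wiberg's kind, in the IAO basis.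

B: Go on, bond by bond.

A: For the new bond, N3-H4 has made 50% of its change in bond order at the transition state. For the old one, C4-H4 has made 57% of its change in bond order.

B: And the mean of the pair?

A: In the analysis, the two forming and breaking bonds have made 53% of their change in bond order on average.

B: What of the bond between the two heavy atoms?

A: The saddle point has a C4-N3 bond order of 1.78.

B: Which leaves the position of the transition state along the path.

A: The blind forecast that the transition state would be late does not hold: this is a central transition state.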